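`Cl[C:3]([CH:6]=[CH2:4])=[CH2:2].c1cc(C[CH:8]=[O:1])co1`

The ring of reacting atoms at the saddle point has six members, C2, C3, C6, C4, O1 and C8, and they belong to this step: `Cl[C:3]([CH:6]=[CH2:4])=[CH2:2].c1cc(C[CH:8]=[O:1])co1>>Cl[C:3]1=[CH:6][CH2:4][O:1][C@H:8](Cc2ccoc2)[CH2:2]1`. The shape of this saddle point is exo.

The step drawn here, read from left to right, is a hetero-Diels-Alder reaction of a diene with a heterodienophile.

On the left stands the diene `[CH2:4]=[CH:6][C:3](=[CH2:2])Cl`. Its drawn double bonds are C2-C3 and C6-C4, with chlorine on C3. Beside it stands the heterodienophile `[O:1]=[CH:8]Cc1ccoc1`, whose C8-O1 is drawn as a double bond. C8 also carries a methylene group that links it to a five-membered ring with one oxygen.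

Reading across the arrow, two bonds form: C2-C8 closes on one end of the diene and C4-O1 on the other. C8-O1 drops to a single bond. C2-C3 and C6-C4 drop to single bonds, and C3-C6 rises to a double bond. The product `ClC1=CCO[C@H](Cc2ccoc2)C1` is a six-membered ring with one oxygen, and it keeps the chlorine on its remaining double bond.

The saddle point and the minima on both sides were optimised at B3LYP-D3(BJ)/def2-SVP, and each other level here is a single point on those geometries. A synthetic chemist reading a barrier wants to ask three things. How high is it at the geometry's own level? What does each other level give for this same saddle point? And how far apart do those numbers lie?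

Energies are given in electronic energy at B3LYP-D3(BJ)/def2-SVP in the gas phase and a barrier is counted from the separated molecules, unless something else is named. The optimised structures carry a barrier that comes to 18.7 kcal/mol in electronic energy above the separated molecules at B3LYP-D3(BJ)/def2-SVP in the gas phase.

The first single point brings a barrier that comes to 25.5 kcal/mol in electronic energy above the separated molecules at B3LYP/6-31G(d)//B3LYP-D3(BJ)/def2-SVP in the gas phase. The second brings a barrier that comes to 22.0 kcal/mol in electronic energy above the separated molecules at B3LYP-D3(BJ)/def2-TZVP//B3LYP-D3(BJ)/def2-SVP in the gas phase. Turning to other functionals, the next single point has a barrier that comes to 16.8 kcal/mol in electronic energy above the separated molecules at PBE0-D3(BJ)/def2-SVP//B3LYP-D3(BJ)/def2-SVP in the gas phase. Another has a barrier that comes to 21.8 kcal/mol in electronic energy above the separated molecules at ωB97X-D/def2-SVP//B3LYP-D3(BJ)/def2-SVP in the gas phase. The last one has a barrier that comes to 24.3 kcal/mol in electronic energy above the separated molecules at M06-2X/def2-TZVP//B3LYP-D3(BJ)/def2-SVP in the gas phase.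

Now the reaction energies, in the same order. The optimised minima give a -28.5 kcal/mol reaction energy in electronic energy between the separate, relaxed molecules of the two sides at B3LYP-D3(BJ)/def2-SVP in the gas phase. The single points give a -22.8 kcal/mol reaction energy in electronic energy between the separate, relaxed molecules of the two sides at B3LYP/6-31G(d)//B3LYP-D3(BJ)/def2-SVP in the gas phase, and then a -22.0 kcal/mol reaction energy in electronic energy between the separate, relaxed molecules of the two sides at B3LYP-D3(BJ)/def2-TZVP//B3LYP-D3(BJ)/def2-SVP in the gas phase. Next comes a -36.9 kcal/mol reaction energy in electronic energy between the separate, relaxed molecules of the two sides at PBE0-D3(BJ)/def2-SVP//B3LYP-D3(BJ)/def2-SVP in the gas phase. The list goes on with a -34.2 kcal/mol reaction energy in electronic energy between the separate, relaxed molecules of the two sides at ωB97X-D/def2-SVP//B3LYP-D3(BJ)/def2-SVP in the gas phase. It closes with a -29.2 kcal/mol reaction energy in electronic energy between the separate, relaxed molecules of the two sides at M06-2X/def2-TZVP//B3LYP-D3(BJ)/def2-SVP in the gas phase.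

Back to the barrier, with each single point set against the geometry's own level and taken in the same order.

In electronic energy in the gas phase, the change from B3LYP-D3(BJ)/def2-SVP to B3LYP/6-31G(d)//B3LYP-D3(BJ)/def2-SVP raises the barrier, counted from the separated molecules, by 6.8 kcal/mol. Next, in electronic energy in the gas phase, the change from B3LYP-D3(BJ)/def2-SVP to B3LYP-D3(BJ)/def2-TZVP//B3LYP-D3(BJ)/def2-SVP raises the barrier, counted from the separated molecules, by 3.3 kcal/mol. Then, in electronic energy in the gas phase, the change from B3LYP-D3(BJ)/def2-SVP to PBE0-D3(BJ)/def2-SVP//B3LYP-D3(BJ)/def2-SVP lowers the barrier, counted from the separated molecules, by 1.9 kcal/mol. For the next single point, in electronic energy in the gas phase, the change from B3LYP-D3(BJ)/def2-SVP to ωB97X-D/def2-SVP//B3LYP-D3(BJ)/def2-SVP raises the barrier, counted from the separated molecules, by 3.1 kcal/mol. Finally, in electronic energy in the gas phase, the change from B3LYP-D3(BJ)/def2-SVP to M06-2X/def2-TZVP//B3LYP-D3(BJ)/def2-SVP raises the barrier, counted from the separated molecules, by 5.6 kcal/mol.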